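A: Start with the drawn reactant, `O=[N+]([O-])c1ccc([C@@H:2]2C[CH:4]=[CH:8][CH:1]=[CH:6]2)cc1`. C2 is a ring carbon that carries H2 and the nitrophenyl group. Its two ring neighbours are a methylene carbon and C6.

B: And beyond C6?

A: C6 is doubly bonded to C1, C1 is singly bonded to C8, and C8 is doubly bonded to C4. C4 is joined to the same methylene carbon, which closes a six-membered ring.

B: So H2 sits at one end of the chain of five carbons, and C4 is the other end. What does the product ask for?

A: In `O=[N+]([O-])c1ccc([C:2]2=[CH:6][CH:1]=[CH:8][CH2:4]C2)cc1` the hydrogen stands on C4. H2-C2 breaks and H2-C4 forms. C2-C6 rises to a double bond, C6-C1 drops to a single bond, C1-C8 rises to a double bond, and C8-C4 drops to a single bond. The diene unit now begins at the carbon that bears the nitrophenyl group.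

B: One hydrogen moves and no other atom changes its partners. How high is the saddle point, and how does that number depend on the level chosen?

A: The convention comes before any energy: the level is B3LYP-D3(BJ)/def2-SVP in the gas phase and the energies are given in electronic energy, unless something else is named; a barrier is counted from the reactant at its lowest located minimum. The geometries come from that level, and the other levels are single points on them.

B: Then the barriers, level by level.

A: For the hydrogen shift, on the geometries optimised at B3LYP-D3(BJ)/def2-SVP, the saddle point's and those of the minima on both sides, the barrier in electronic energy above the reactant at its lowest located minimum in the gas phase comes to 38.8 kcal/mol at B3LYP-D3(BJ)/def2-SVP, 36.9 kcal/mol at PBE0-D3(BJ)/def2-SVP, 37.0 kcal/mol at PBE0-D3(BJ)/def2-TZVP and 41.5 kcal/mol at ωB97X-D/def2-TZVP.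

B: What of the energy from reactant to product?

A: The geometry's own level yields a -5.6 kcal/mol reaction energy in electronic energy between the separate, relaxed molecules of the two sides at B3LYP-D3(BJ)/def2-SVP in the gas phase. The next level has a -5.5 kcal/mol reaction energy in electronic energy between the separate, relaxed molecules of the two sides at PBE0-D3(BJ)/def2-SVP//B3LYP-D3(BJ)/def2-SVP in the gas phase. Then comes a -5.5 kcal/mol reaction energy in electronic energy between the separate, relaxed molecules of the two sides at PBE0-D3(BJ)/def2-TZVP//B3LYP-D3(BJ)/def2-SVP in the gas phase. The fourth level returns a -4.1 kcal/mol reaction energy in electronic energy between the separate, relaxed molecules of the two sides at ωB97X-D/def2-TZVP//B3LYP-D3(BJ)/def2-SVP in the gas phase.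

B: Now the barrier shifts, in the same order of levels.

A: To begin, set against B3LYP-D3(BJ)/def2-SVP, PBE0-D3(BJ)/def2-SVP//B3LYP-D3(BJ)/def2-SVP lowers the barrier, counted from the reactant at its lowest located minimum, by 1.8 kcal/mol, both in electronic energy in the gas phase. Next, set against B3LYP-D3(BJ)/def2-SVP, PBE0-D3(BJ)/def2-TZVP//B3LYP-D3(BJ)/def2-SVP lowers the barrier, counted from the reactant at its lowest located minimum, by 1.8 kcal/mol, both in electronic energy in the gas phase. Finally, set against B3LYP-D3(BJ)/def2-SVP, ωB97X-D/def2-TZVP//B3LYP-D3(BJ)/def2-SVP raises the barrier, counted from the reactant at its lowest located minimum, by 2.8 kcal/mol, both in electronic energy in the gas phase.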